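Which bonds have to be made and which have to be broken in `CN(C)C(=O)[C@@:8]1(C(F)(F)F)[CH2:6][C:1](=O)[O:2]1>>CN(C)C(=O)[C:8](C(F)(F)F)=[O:2].O=[C:1]=[CH2:6]`? The step drawn here, read from left to right, is a [2+2] cycloreversion of a beta-lactone to a ketene and a carbonyl compound.

Start on the left side. You have one molecule there, the beta-lactone `CN(C)C(=O)[C@@:8]1(C(F)(F)F)[CH2:6][C:1](=O)[O:2]1`, with a ring of four atoms. Going round it you meet C1, the carbonyl carbon, then the ring oxygen O2, then C8, then C6, a methylene carbon bonded back to C1. What sits on C8? A trifluoromethyl group and a dimethylamide group, and C8 is drawn as a stereocentre.

Now the right side, where you have two molecules. The ketene `[CH2:6]=[C:1]=O` holds C1 and C6, with C6 as its methylene end. The carbonyl compound `CN(C)C(=O)[C:8](=[O:2])C(F)(F)F` holds C8 and O2, and there C8 is not a stereocentre.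

Which bonds are gone? Two ring bonds break: C6-C8 and O2-C1. And what is new on the product side? No pair of atoms is joined that was apart on the left, as C6-C1 and C8-O2 are both single ring bonds in the beta-lactone. In the ketene, C6-C1 rises to a double bond. In the carbonyl compound, C8-O2 rises to a double bond.

Throughout this class one molecule becomes two; both reaction energies are taken between the separate, relaxed molecules of the two sides, the reactant side's energy being taken off the product side's; the geometries, the harmonic frequencies and the energies all come from one level, B3LYP-D3(BJ)/def2-SVP in the gas phase; each species counts as an ideal gas at 1 atm, 298.15 K. This step has an electronic reaction energy of 37.2 kcal/mol; in free energy it stands at 18.8 kcal/mol: a correction of -18.4 kcal/mol. The entropy term alone comes to -14.8 kcal/mol: two molecules move and turn freely where one did, and what was vibration is now free motion; beside the entropy term stands -3.6 kcal/mol of zero-point energy and thermal enthalpy. Over 8,144 computed steps of every class in which one molecule becomes two (up to 24 non-hydrogen atoms), -15.1 kcal/mol is the median correction, and from -17.1 kcal/mol to -13.3 kcal/mol lie four in five; for a similar step of a class not counted here: take 15.1 kcal/mol off its electronic reaction energy; margin 2.0 kcal/mol. The margin is too narrow for some kinds of splitting, though, which take off about 18 kcal/mol. -17.5 kcal/mol is the median correction of 167 counted steps of this one class; four in five of them lie from -18.4 kcal/mol to -16.9 kcal/mol; this step's own correction lies at the lower end of that range. The reaction energy in free energy of a further step of this class is estimated by its electronic reaction energy less 17.5 kcal/mol, the margin being 0.9 kcal/mol, that range's farthest reach from its median; a margin here is on the correction alone, not on the reaction energy's own accuracy. The coarser rule, worked on this step, gives 22.1 kcal/mol where the calculation has 18.8 kcal/mol: 3.3 kcal/mol apart, outside the coarser rule's margin of 2.0 kcal/mol. Worked with the class's median, 37.2 kcal/mol less 17.5 kcal/mol comes to 19.7 kcal/mol, 0.9 kcal/mol from the computed 18.8 kcal/mol, inside the class's margin of 0.9 kcal/mol; of the two the class's rule lands nearer.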